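Notes to self, one step to keep in my head: `O(CC)C(=O)CN1C(/C(=C/[c:1]2[c:8]([cH:10][c:4]([cH:2]c2)C(O)=O)[O:11][CH2:7][CH:6]=[CH2:12])SC1=O)=O>>C(C)OC(CN1C(=O)S/C(C1=O)=C\[C:1]1=C[CH:2]=[C:4]([C@H:10]([CH2:12][CH:6]=[CH2:7])[C:8]1=[O:11])C(O)=O)=O`.

The forecaster's first thought was that the ring would give up its benzene-type electron system here, with no proton shift to pay for that. The step is a Claisen shift of an allyl aryl ether.

Reading the drawing slowly. In the reactant O11 is bonded to ring carbon C8 and carries the allyl chain through C7, with C6 in the middle and C12 as the terminal methylene. C10 is a ring carbon with a hydrogen, and it lies between C8 and C4, which holds the acid group. C1, on the other side of C8, holds the side chain that ends in the sulfur-containing ring. C7-O11 breaks and C12-C10 forms. In the product C8 is a ketone carbon, so O11-C8 rises to a double bond. C6-C7 rises to a double bond and C12-C6 becomes a single bond. C10 now bears a hydrogen and the allyl chain, attached through C12.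

Back to the forecaster, who still had only these structures. The forecaster pictured one concerted shift of the allyl chain. It judged that neither ring substituent would change the mechanism. It thought the acid group would make C10 a little more receptive. It reasoned that the acceptor on C1 would stay conjugated with the new dienone. The forecaster concluded that the barrier should be close to that of the parent allyl aryl ether.

Then the shape of the transition state. The forecaster expected C7-O11 to be stretched there, because the phenoxy-like fragment should be a good leaving partner and the ring should resist the change. The forecaster expected C12-C10 to be long there, since attack on a ring carbon should come late. It pictured the two allyl termini as loosely held between the oxygen and the ring carbon.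

Now for what the calculation has. Both geometries and energies were computed with OrbMol v2, a neural network potential. For everything below, values are gas-phase electronic energy, counted from the path's first minimum.

This step carries an 8.5 kcal/mol reaction energy, between the minima at either end. Next comes a barrier of 35.9 kcal/mol. The blind guess of 36.0 kcal/mol for the barrier came out 0.1 kcal/mol too high. The path was traced from one starting conformer.

Now the bonds. The bond orders are of Wiberg's kind, by GFN2-xTB. The allyl part shows a C6-C7 bond order of 1.49 in the transition structure and a C12-C6 bond order of 1.45. The ring carbon C8 carries an O11-C8 bond order of 1.45, a C8-C10 bond order of 1.20 and a C8-C1 bond order of 1.13. C4, the carbon with the acid group, has a C10-C4 bond order of 1.23 and a C4-C2 bond order of 1.50.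

That leaves the two bonds drawn as changing outright. Take the carbon-oxygen bond: the computed structures have C7-O11 measuring 1.44 Å in the path's first minimum. Beside that stand a C7-O11 bond order of 0.31 at the transition state and C7-O11 at 2.07 Å in the transition state. The guess of 2.20 Å for C7-O11 turned out 0.13 Å too long.

The new carbon-carbon bond gets the same two looks, with C12-C10 at 1.56 Å at the path's end. Then come a C12-C10 bond order of 0.36 in the transition structure and C12-C10 at 2.14 Å at the transition state. The guess of 2.35 Å for C12-C10 ended up 0.21 Å too long. The potential imitates ωB97M-V/def2-TZVPD. The energy of the saddle point was lowered by three tenths of a kcal/mol, a shift fitted to DFT on like steps.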